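A: The bonds stay the same on both sides of the step, and a single drawing serves for start and end alike: `n1c(c(C#N)c(n1-c1ccccc1)/C=C/c1cc(c([c:4]([cH:2]1)[NH:8][C:3](=[O:7])[CH2:6][CH3:1])O)Cl)C`.

B: I read a pyrazole ring carrying phenyl, methyl and nitrile groups, and an alkene linking that ring to a chlorinated phenol. The phenol ring holds the amide nitrogen N8 at C4, with the hydroxyl-bearing carbon beside C4 and the ring carbon C2 on its other flank.

A: What happens here is a turn about the carbon-nitrogen bond of an N-aryl amide.

B: On the axis, N8 carries H8 and C4, while C3 carries O7 and an ethyl group through C6.

A: The origin of both geometries and energies is a neural network potential, OrbMol v2.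

B: Then the drawing leaves questions open. Which group faces O7 at each end?

A: C4 and H8 trade places: C4 is on the side of O7 at the outset, H8 at the finish. At the outset the torsion angle O7-C3-N8-C4 is about 0°, at the top -63°, at the finish about 180°.

B: And how does H8 travel?

A: At the outset the torsion O7-C3-N8-H8 is about 180°, at the top 70°, at the finish about 10°. At the top both groups on N8 lean toward O7, one on each face of the carbonyl plane.

B: What happens to the axis bond and to the shape at N8?

A: C3-N8 passes from 1.37 Å at the outset to 1.45 Å at the top and to 1.38 Å at the finish. The sum of the three bond angles at N8 goes from 360° at the outset to about 340° at the top and to 359° at the finish.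

B: Does the ethyl group stay still?

A: The group joined through C6-C3 turns as well. The dihedral angle C1-C6-C3-O7 runs from about -40° at the outset to 1° at the top and to about 70° at the finish.

B: And the phenol ring?

A: N8-C4 turns as well on the way. The tilt about N8-C4, counted from flat, is about 0° at the outset, about 30° at the top and about 50° at the finish.

B: What method stands behind the energies?

A: The potential mimics ωB97M-V with def2-TZVPD.

B: On what scale do we read them?

A: The zero is the starting form, in gas-phase electronic energy. The climb to the top takes a barrier of 15.6 kcal/mol. A single starting conformer lies behind the barrier.

B: Where does the step end?

A: The second minimum sits 3.9 kcal/mol above the first. From there the top stands at a return barrier of 11.7 kcal/mol.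

B: How many routes over the top were followed?

A: Just one of the two paths over the top was followed.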